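`[H]/N=[C:7](/[NH:6][N:3]=O)[CH3:8]`

Three bonds, C8-N3, C8-C7 and N6-N3, have to be made or broken in `[H]/N=[C:7](/[NH:6][N:3]=O)[CH3:8]>>O=[N:3][CH3:8].N=[C:7]=[NH:6]`. The steps of its class are taken from two public data sets and computed anew: those in which the same pattern of bonds between the same elements forms, breaks and changes in order.

The reactant, `[H]/N=[C:7](\[CH3:8])[NH:6][N:3]=O`, is an acetamidine that carries a nitroso group on one of its nitrogens. Its central carbon, C7, has three partners: the methyl carbon C8, an imino nitrogen that bears one hydrogen and is drawn with a double bond to C7, and N6, drawn with a single bond to C7. N6 bears one hydrogen and is joined by a single bond to N3, the nitroso nitrogen, whose other partner is its oxygen, held by a double bond. C8 carries three hydrogens. The molecule is open-chain and is drawn with no formal charge on any atom. Beyond hydrogen, the reacting atoms carry just two further atoms: the imino nitrogen on C7 and the oxygen on N3.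

In this one step, C8-N3 forms, C8-C7 breaks, N6-N3 breaks, and N6-C7 rises to a double bond. No bond to hydrogen is among the changes. At the saddle point C7, C8, N3 and N6 form a ring of four atoms.

One molecule gives two. The new bond from C8 to N3 places the methyl group on the nitroso nitrogen, in nitrosomethane, `CN=O`. The other product is the parent carbodiimide, `N=[C:7]=[NH:6]`, in which C7 bears two double bonds to nitrogen and each of these nitrogens bears one hydrogen.

On geometries from B3LYP-D3(BJ)/def2-SVP throughout: electronic energies in the gas phase, with barriers from the minimum at the reactant end of the path. This step's barrier is 85.2 kcal/mol at M06-2X/def2-TZVP and 84.7 kcal/mol at ωB97M-V/def2-TZVP: it moves by -0.5 kcal/mol. In its class, 48 steps computed alike, the same change comes to -1.0 kcal/mol in the median and to between -1.9 kcal/mol and 0.0 kcal/mol in eight of ten: this step lies inside that span. For a next step of this class computed alike: add the class's median to the barrier at M06-2X/def2-TZVP and allow for 1.0 kcal/mol: in eight of ten or more of these steps the sum lay that near the barrier at ωB97M-V/def2-TZVP. On this step itself 85.2 kcal/mol with the median added gives 84.2 kcal/mol, 0.5 kcal/mol from the 84.7 kcal/mol at ωB97M-V/def2-TZVP: within that allowance; without the median added the miss is 0.5 kcal/mol; this step is one of the 48 steps counted.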